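In the reactant `C[C:6](=O)[N:9](C)/[C:8](C)=[N:2]/c1ccccc1`, N9 carries an acetyl group, whose carbonyl carbon is C6, and a methyl group, and a single bond joins it to the amidine carbon C8. C8 bears a methyl group of its own and a double bond to the other nitrogen, N2, whose one further substituent is a phenyl group. The product is `C[C:6](=O)[N:2](c1ccccc1)/[C:8](C)=[N:9]/C`. The step drawn here, read from left to right, is a 1,3-shift of an acyl group between the two nitrogens of an amidine. C6, which bears a methyl group and a doubly bonded oxygen, passes from N9 to N2: C6-N2 forms and C6-N9 breaks. N9-C8 rises to a double bond and C8-N2 drops to a single bond. In the product N2 is bonded to three carbons, those of the phenyl group, the acetyl group and C8, while N9 is bonded to two, C8 and its methyl carbon. A solvent model enters by single points alone, on the geometries optimised in the gas phase; the level is B3LYP-D3(BJ)/def2-SVP throughout, and the kind of energy is electronic; as its zero a barrier has the reactant at its lowest located minimum. In the gas phase this step's barrier is 31.6 kcal/mol; in a conductor-like polarizable continuum model of toluene it is 29.6 kcal/mol: a change of -2.0 kcal/mol. Taking the 86 counted steps of the class together, the shift of the barrier has -1.1 kcal/mol as its median and -2.0 kcal/mol to -0.4 kcal/mol as the span of eight in ten; this step is one of the counted; it lies at the lower edge of that span. When a further step of the class is taken up, the barrier in the gas phase less 1.1 kcal/mol serves as the estimate of the one in the conductor-like model of toluene; the margin that goes with the estimate is 0.9 kcal/mol, the span's greatest distance from the median; no error of a continuum model is in that margin, only the spread of the shift; the margin of this class is larger than half of its median shift (0.9 kcal/mol against 1.1 kcal/mol): in eight of ten counted steps the barrier shifts the same way, by -2.0 kcal/mol at one end and -0.4 kcal/mol at the other. With this step's own numbers the rule reads 31.6 kcal/mol less 1.1 kcal/mol, or 30.5 kcal/mol; the calculation in the conductor-like model of toluene gives 29.6 kcal/mol; the gap, 0.9 kcal/mol, lies inside the margin; the barrier in the gas phase, left as it is, lies 2.0 kcal/mol from the value computed in the conductor-like model of toluene.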